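Which bonds between labelled atoms have to be made and broken in `[CH:7]#[N+:3][CH2-:6].CC[C:1]1=[CH:2]CCCC1>>CC[C@@:1]12CCCC[C@@H:2]1[CH2:6][N:3]=[CH:7]2`? As drawn, from left to right, this step is a 1,3-dipolar cycloaddition of a nitrile ylide to an alkene. Two bonds form, C7-C1 and C6-C2, and none of the drawn bonds breaks. C1-C2 drops to a single bond. In the ylide `[CH:7]#[N+:3][CH2-:6]`, C7 is a carbon with one hydrogen, joined by a triple bond to N3, which bears the formal positive charge; N3 is joined by a single bond to C6, a methylene end with the formal negative charge. The alkene `CC[C:1]1=[CH:2]CCCC1` is a six-membered ring with its double bond between C1 and C2. C1 carries an ethyl group and C2 one hydrogen. In the product `CC[C@:1]12[CH:7]=[N:3][CH2:6][C@H:2]1CCCC2`, C1 is bonded to four carbons: C2, C7, the methylene of the ethyl group and a ring methylene. C2 is bonded to C1, C6, a ring methylene and its hydrogen. C1, C2, C6, N3 and C7 make a new five-membered ring that shares C1-C2 with the six-membered ring. The carbon-nitrogen triple bond of the ylide appears as a double bond there, and the product is drawn without formal charges. C1 and C2 are drawn as stereocentres. The zero of every barrier is the separated molecules; every structure stays as optimised in the gas phase; a solvent model changes the energy alone; the barriers told here are electronic energies, all at B3LYP-D3(BJ)/def2-SVP. The barrier of this step is 11.0 kcal/mol in the gas phase, 13.5 kcal/mol in a conductor-like polarizable continuum model of acetonitrile; that makes a shift of +2.5 kcal/mol. Taking the 166 counted steps of the class together, the median shift of the barrier is +1.8 kcal/mol; eight of ten lie between +0.8 kcal/mol and +2.7 kcal/mol; this step is one of the counted; it lies within that span. Where a further step of this class comes in, its barrier in the gas phase plus 1.8 kcal/mol stands for the one in the conductor-like model of acetonitrile, plus or minus 1.0 kcal/mol, the farthest that the span runs from its median; what the margin covers is the shift's spread among the counted steps, not a model's error; more than half of the median shift is margin here (1.0 kcal/mol of 1.8 kcal/mol): the direction carries to a further step, the size much less so. On the present step 11.0 kcal/mol plus 1.8 kcal/mol comes out at 12.8 kcal/mol; computed in the conductor-like model of acetonitrile, the barrier is 13.5 kcal/mol; the two lie 0.7 kcal/mol apart, inside the margin; with nothing added the gap would be 2.5 kcal/mol.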